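At the saddle point of `O=[C:7]1[CH:3]=[C:2](C2CCC2)[CH2:8]1>>O=[C:7]=[CH:3][C:2](C1CCC1)=[CH2:8]`, how far has the C7-C8 bond stretched, and what does it cost to get there?

As drawn, from left to right, this step is an electrocyclic ring opening of a cyclobutenone to a vinylketene.

The reactant `O=[C:7]1[CH:3]=[C:2](C2CCC2)[CH2:8]1` holds a ring of four carbon atoms. C7 is the carbonyl carbon, bonded to C3 and to C8. C3 and C2 share the double bond of the ring. C2 carries the cyclobutyl group, and C8 is a methylene carbon bonded to C2 and C7. Reading across to the product `[CH2:8]=[C:2]([CH:3]=[C:7]=O)C1CCC1`, one bond breaks, C7-C8, and no new connection between atoms forms. The bonds that remain are redrawn: C7-C3 rises to a double bond, C2-C8 rises to a double bond, and C3-C2 drops to a single bond. The oxygen stays on C7, and the cyclobutyl group stays on C2. Two questions open here. Do the three redrawn bonds keep pace with the one that breaks? And as the ring parts, what happens to the charge on the two carbon atoms of the breaking bond?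

Charges are IAO charges and bond orders are Wiberg bond orders in the IAO basis, at B3LYP-D3(BJ)/def2-SVP. Along the computed path, the ring opens from C7-C8 measuring 1.57 Å at the reactant end of the path to C7-C8 measuring 2.11 Å at the transition state. In bond order, the same point has C7-C8 with a bond order of 0.44, and C7-C8 stands at 56% of its change in bond order. The other three ring bonds show C7-C3 with a bond order of 1.35, C2-C8 with a bond order of 1.33 and C3-C2 with a bond order of 1.38. The saddle point is central, and the path runs in one stage.

Now the two carbon atoms of the breaking bond. The methylene end carries -0.31 e on C8 at the reactant end of the path and -0.40 e on C8 at the transition state. The carbonyl end carries 0.38 e on C7 at the reactant end of the path and 0.40 e on C7 at the transition state.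

How high is the climb to this point? Barriers are counted from the reactant at its lowest located minimum; unless something else is named they are given in electronic energy, in the gas phase, at ωB97M-V/def2-TZVP//B3LYP-D3(BJ)/def2-SVP. Across the methods examined, the barrier in electronic energy above the reactant at its lowest located minimum in the gas phase, always with the saddle point and the minima on both sides as optimised at B3LYP-D3(BJ)/def2-SVP, comes to 25.8 kcal/mol at B3LYP-D3(BJ)/def2-SVP, 27.1 kcal/mol at B3LYP/6-31G(d), 24.4 kcal/mol at B3LYP-D3(BJ)/def2-TZVP, 28.7 kcal/mol at PBE0-D3(BJ)/def2-SVP and 28.4 kcal/mol at ωB97M-V/def2-TZVP.

What does a surrounding continuum do to that climb? At B3LYP-D3(BJ)/def2-SVP, in electronic energy, the SMD (solvation model based on density) continuum model of acetonitrile in place of the gas phase raises the barrier, counted from the reactant at its lowest located minimum, by 2.4 kcal/mol. For the other solvent, at B3LYP-D3(BJ)/def2-SVP, in electronic energy, a conductor-like polarizable continuum model of toluene in place of the gas phase moves the barrier, counted from the reactant at its lowest located minimum, by 0.9 kcal/mol, which counts as about the same.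

Where does the step end? The open chain `C=C(C=C=O)C1CCC1` comes with a reaction energy in electronic energy between the reactant and the product, each at its lowest located minimum at ωB97M-V/def2-TZVP//B3LYP-D3(BJ)/def2-SVP in the gas phase that comes to -0.7 kcal/mol.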